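`N1(c2ccccn2)C[C@H]2[C@@H](C1)[CH2:6][N:5](C2)[C:2](=[O:1])[N:7]1[CH2:4][C@@H]2[C@@H](C2(C)C)[CH2:3]1`

The part that moves is the bond C2-N7, the axis of the step, which joins the carbonyl carbon C2 to the ring nitrogen N7 in this molecule:

`N1(c2ccccn2)C[C@H]2[C@@H](C1)[CH2:6][N:5](C2)[C:2](=[O:1])[N:7]1[CH2:4][C@@H]2[C@@H](C2(C)C)[CH2:3]1`

The motion is a rotation around the carbon-nitrogen bond of a urea. Atom N7 lies in a five-membered ring, where its neighbours C3 and C4 are methylene carbons, and that ring is fused to a cyclopropane bearing two methyl groups. Atom C2 also carries N5, which belongs to a fused pair of five-membered rings, and C6 is a methylene carbon on N5. The far nitrogen of that pair bears a pyridine ring. The neural network potential OrbMol v2 yielded energies and structures.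

Working from the drawing, the kind of step and a note on the starting form, with no number in hand, the forecaster first judged the partial double bond at C2-N7 to be weak, since the carbonyl was shared between N5 and N7. It reasoned that when N7 twisted out of conjugation, N5 would donate more strongly into C2, its own bond would shorten, and much of the lost resonance would return, which put the barrier well below that of a simple amide. It also judged the start to be destabilised, with the ring methylenes C4 or C3 and C6 crowding each other across the carbonyl of a fully substituted urea, leaving the starting form already somewhat twisted and pyramidal. Because five-membered rings tie their substituents back, it took this clash to be milder than in open dialkyl groups, and it kept the barrier at a middling height rather than a tiny one. It set aside the gem-dimethyl bridge and the pyridyl group as too remote to matter much, and it took C3 and C4 to be almost mirror-related, which made start and end nearly equal in energy. At the saddle point it pictured N7 perpendicular and clearly pyramidal, with its lone pair in the carbonyl plane and its bond to C2 near a single bond between an amine nitrogen and a trigonal carbon. From these reasons it committed to a definite barrier and a definite length for that bond.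

The energies come first. The zero is the starting form, in gas-phase electronic energy. The calculation shows a climb of 8.2 kcal/mol to the saddle point. The path was followed from a single initial conformer. For the barrier the forecast stood at 10.0 kcal/mol, 1.8 kcal/mol too high. End minus start is 0.2 kcal/mol, too little to call one the lower.

The groups on N7 come next. C4 and C3 trade places: C4 is on the side of O1 before the turn, C3 after the turn. Before the turn the dihedral angle O1-C2-N7-C4 is about -5°, at the saddle point 64°, after the turn about 140°. The torsion O1-C2-N7-C3 reads -60° in the transition structure, against about -150° before the turn and about -5° after the turn. At the saddle point both groups on N7 lean toward O1, one on each face of the carbonyl plane.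

The axis supplies the second test of the forecast. Before the turn C2-N7 is 1.38 Å, at the transition state 1.43 Å, after the turn 1.38 Å. The guess of 1.45 Å for the axis at the transition state proved 0.02 Å too long. Atom N7 carries C2, C3 and C4, and its geometry follows. The total of the bond angles around N7 moves from 351° through about 335° at the saddle to 351°.

The rest of the urea completes the answer. C2-O1 keeps the value 1.22 Å from start to end. C2-N5 moves from 1.38 Å before the turn to 1.36 Å at the transition state and to 1.39 Å after the turn. C2-N5 turns as well on the way: the tilt about C2-N5, counted from flat, moves from about 35° through about 20° in the transition structure to about 45°.

The origin of the numbers needs one further line. OrbMol v2 approximates ωB97M-V with def2-TZVPD. The stated scope of the work comes last. Only one of the two ways over the top was calculated.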